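Here is the reaction as drawn, and you can start by reading off what sits on each reacting atom: `CC(C)C/[CH:1]=[CH:7]\[CH2:8][N:2]=[N+:3]=[N-:9]>>CC(C)C[C@@H:1]([CH:7]=[CH2:8])[N:9]=[N+:3]=[N-:2]`. As drawn, from left to right, this step is a [3,3]-sigmatropic shift of an allylic azide (Winstein rearrangement). What do you find at the azide end of the reactant? C8 is a methylene carbon, bonded to N2 of the azide and to C7. C7 carries one hydrogen and a double bond to C1, and that double bond is drawn cis. And C1? It carries one hydrogen and the isobutyl group. N9 is the terminal nitrogen of the azide. Which bonds change? N9-C1 forms and N2-C8 breaks. C8-C7 rises to a double bond, and C7-C1 drops to a single bond. What do you see in the product? N2 is the terminal nitrogen of the azide, and C8 is the methylene end of a vinyl group on C1. C1 bears four different groups: a hydrogen, the isobutyl group, that vinyl group and the azide through N9. It is drawn as a stereocentre with a defined configuration, and the reactant has no stereocentre. The zero of every barrier is the reactant at its lowest located minimum; the structures are the gas-phase ones throughout, and a solvent model is laid on them in single-point calculations; every barrier here is an electronic energy at B3LYP-D3(BJ)/def2-SVP. In the gas phase this step's barrier is 24.6 kcal/mol; in a conductor-like polarizable continuum model of toluene it is 23.6 kcal/mol; the shift with the change of medium is -1.0 kcal/mol. Among the steps counted for the class, 140 in all, this change of medium moves the barrier by -0.9 kcal/mol in the median; -1.4 kcal/mol to -0.4 kcal/mol covers eight of ten steps; this step is one of the counted; it lies within that span. For a further step that belongs to this class, take 0.9 kcal/mol off its barrier in the gas phase to estimate the one in the conductor-like model of toluene, the margin being 0.5 kcal/mol, the span's greatest distance from the median; such a margin leaves the continuum model's own error aside; more than half of the median shift is margin here (0.5 kcal/mol of 0.9 kcal/mol): the direction carries to a further step, the size much less so. This step's barrier by the rule is 24.6 kcal/mol less 0.9 kcal/mol, which is 23.7 kcal/mol; the barrier computed in the conductor-like model of toluene is 23.6 kcal/mol, so that 0.1 kcal/mol lies between the two, inside the margin; with nothing taken off the gap would be 1.0 kcal/mol.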